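What sits on the reacting atoms? In the ring of `C[c:9]1[n:5][n:3][cH:10][n:4][n:8]1`, C9 bears a methyl group and C10 bears only a hydrogen, and each of the two carbons is flanked by two ring nitrogens. In `C1CC1[CH:6]=[CH2:2]`, C6 bears the cyclopropyl group and C2 is a bare methylene end. Nothing more can be claimed until the whole step is on the table, and as drawn it is `C[c:9]1[n:5][n:3][cH:10][n:4][n:8]1.C1CC1[CH:6]=[CH2:2]>>C[C@:9]12[N:5]=[N:3][C@H:10]([N:4]=[N:8]1)[C@H:6](C1CC1)[CH2:2]2`.

As drawn, from left to right, this step is a Diels-Alder reaction of an azine with an alkene.

What must change, going by the drawing? Two bonds form, C9-C2 and C10-C6, and the alkene bond C2-C6 drops to a single bond. In the ring, C9-N8, C9-N5, N4-C10 and N3-C10 each drop to a single bond, while N8-N4 and N5-N3 each rise to a double bond. C9 and C10 are then linked through three bridges.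

What would one expect from these structures alone? The forecaster reasoned that the alkene would give electron density to the ring. It thought C2 would be the end of the alkene most eager to donate. The forecaster reasoned that a lead for C9-C2 would put partial positive character on C6, where the cyclopropyl group should stabilise it through its bent bonds. It reasoned that the opposite order would put that character on the bare carbon C2. The forecaster concluded that C9-C2 would change before C10-C6, with C10-C6 closing after the transition state. It expected a path of one stage, with a single transition state and no hidden intermediate. The forecaster judged that the transition state would be central because the ring would have to distort and the forming bonds would still be long. It thought the methyl group would cost some barrier and the cyclopropyl-substituted alkene would be a moderately good donor. It guessed one figure for the barrier above the complex of the partners.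

What would test all this? Four things have to be known: how high the saddle point stands, where on the path it lies, how the two carbon-carbon bonds share out their change, and what form the path has. A yardstick comes before any of them. The level is B3LYP-D3(BJ)/def2-SVP in the gas phase and the energies are given in electronic energy, unless something else is named; a barrier is counted from the complex of the two partners. Bond orders are Wiberg bond orders in the IAO basis and charges are IAO charges.

The atoms to watch are the pairs C9 and C2, and C10 and C6. 26% into the stretch of the path in which the bonds change, the electronic energy at B3LYP-D3(BJ)/def2-SVP in the gas phase stands at 10.6 kcal/mol above the complex of the two partners; C9-C2 is 2.40 Å long (bond order 0.13), C10-C6 is 2.46 Å long (0.11).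

The next thing to pin down is the top of the climb. How high is it? The calculation gives a barrier in electronic energy above the complex of the two partners at B3LYP-D3(BJ)/def2-SVP in the gas phase that comes to 15.6 kcal/mol, and beside it stands a barrier in electronic energy above the complex of the two partners at ωB97M-V/def2-TZVP//B3LYP-D3(BJ)/def2-SVP in the gas phase that comes to 17.9 kcal/mol. On the height of the saddle point, the blind forecast of 17.0 kcal/mol for the barrier in electronic energy above the complex of the two partners at B3LYP-D3(BJ)/def2-SVP in the gas phase came out 1.4 kcal/mol too high, which counts as a hit.

A height is one thing and a place on the path another. Where does the transition state lie? The transition state comes at 54% of the stretch of the path in which the bonds change. The blind forecast that the transition state would be central does not hold: judged by how far the bond changes have come, the transition state is early.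

Do the two new bonds change together, or one after the other? C9-C2 reaches half of its change at 59% of the stretch of the path in which the bonds change. C10-C6 reaches half of its change at 63% of that stretch. As for the sequence, the blind forecast that C9-C2 would change before C10-C6 along the path stays open: the calculation does not settle it.

And what form does the path have as a whole? The forecast that the path would run in one stage holds: along the path the bonds change in one stage.

Past the saddle point, the same two pairs of atoms deserve one more inspection. 74% into the stretch of the path in which the bonds change, the electronic energy at B3LYP-D3(BJ)/def2-SVP in the gas phase stands at 9.0 kcal/mol above the complex of the two partners; C9-C2 is 1.87 Å long (bond order 0.69), C10-C6 is 1.98 Å long (0.60).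

The point at 74% of that stretch is not the path's end: its energy stands 25.0 kcal/mol above the minimum at the product end of the path. The step comes with a reaction energy in electronic energy between the minima at the two ends of the path at B3LYP-D3(BJ)/def2-SVP in the gas phase that comes to -16.0 kcal/mol. B3LYP-D3(BJ)/def2-SVP puts this step's reaction energy too high: on the same geometries ωB97M-V/def2-TZVP gives -21.2 kcal/mol.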